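`CCOC(=O)c1ccc([N:4]2[CH2:3][C:5]2(C#N)C#N)cc1`

C5 bears two cyano groups, C3 bears two hydrogens, and N4 bears a benzene ring with an ethyl ester group at the opposite ring position. The reactant holds a three-membered ring. Drawn with its labels, the step is `CCOC(=O)c1ccc([N:4]2[CH2:3][C:5]2(C#N)C#N)cc1>>CCOC(=O)c1ccc([N+:4](=[CH2:3])[C-:5](C#N)C#N)cc1`. The step drawn here, read from left to right, is a ring opening of an aziridine to an azomethine ylide. As drawn, C5-C3 breaks and N4-C3 rises to a double bond, while N4 ends with a positive formal charge and C5 with a negative one.

What has to be known before anyone quotes a height for this step? Which kind of energy is meant, counted from which point, and at which level? And how far does the number move when each of those choices changes?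

Any answer starts from a convention. The level is ωB97M-V/def2-TZVP//B3LYP-D3(BJ)/def2-SVP in the gas phase and the energies are given in electronic energy, unless something else is named; a barrier is counted from the reactant at its lowest located minimum. Under that convention, the step has a barrier of 32.8 kcal/mol in electronic energy above the reactant at its lowest located minimum at ωB97M-V/def2-TZVP//B3LYP-D3(BJ)/def2-SVP in the gas phase.

What happens once the vibrations of the structures count? With them, the step has a barrier of 31.3 kcal/mol in electronic energy with zero-point energy above the reactant at its lowest located minimum at ωB97M-V/def2-TZVP//B3LYP-D3(BJ)/def2-SVP in the gas phase. And what do the thermal terms do? The step then has a barrier of 31.4 kcal/mol in enthalpy above the reactant at its lowest located minimum at ωB97M-V/def2-TZVP//B3LYP-D3(BJ)/def2-SVP in the gas phase.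

The free energy of activation is the free energy of the saddle point minus that of the reactant, both at the same temperature and standard state. For this quantity, the step has a barrier of 31.1 kcal/mol in free energy (harmonic, 1 atm) above the reactant at its lowest located minimum at ωB97M-V/def2-TZVP//B3LYP-D3(BJ)/def2-SVP in the gas phase. The shift needs checking at the level that produced the geometries. Going from electronic energy to free energy (harmonic, 1 atm) at B3LYP-D3(BJ)/def2-SVP in the gas phase lowers the barrier, counted from the reactant at its lowest located minimum, by 1.7 kcal/mol.

How much hangs on the treatment of the low modes? A different treatment gives a barrier of 31.2 kcal/mol in free energy (low modes after Grimme, 1 atm) above the reactant at its lowest located minimum at ωB97M-V/def2-TZVP//B3LYP-D3(BJ)/def2-SVP in the gas phase. A change of standard state brings a barrier of 31.1 kcal/mol in free energy (harmonic, 1 M) above the reactant at its lowest located minimum at ωB97M-V/def2-TZVP//B3LYP-D3(BJ)/def2-SVP in the gas phase and a barrier of 31.2 kcal/mol in free energy (low modes after Grimme, 1 M) above the reactant at its lowest located minimum at ωB97M-V/def2-TZVP//B3LYP-D3(BJ)/def2-SVP in the gas phase.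

What happens to the height when the geometries stay and the method changes? The barrier in electronic energy above the reactant at its lowest located minimum in the gas phase, always with the saddle point and the minima on both sides as optimised at B3LYP-D3(BJ)/def2-SVP, comes to 24.6 kcal/mol at B3LYP-D3(BJ)/def2-SVP, 25.2 kcal/mol at B3LYP-D3(BJ)/def2-TZVP, 33.5 kcal/mol at M06-2X/6-31G(d), 31.2 kcal/mol at ωB97X-D/def2-TZVP and 32.8 kcal/mol at ωB97M-V/def2-TZVP. Each of these figures still has to be read against the level that produced the geometries. Keeping the functional first, in electronic energy in the gas phase, the change from B3LYP-D3(BJ)/def2-SVP to B3LYP-D3(BJ)/def2-TZVP//B3LYP-D3(BJ)/def2-SVP moves the barrier, counted from the reactant at its lowest located minimum, by 0.5 kcal/mol, which counts as about the same. Turning to another functional, in electronic energy in the gas phase, the change from B3LYP-D3(BJ)/def2-SVP to M06-2X/6-31G(d)//B3LYP-D3(BJ)/def2-SVP raises the barrier, counted from the reactant at its lowest located minimum, by 8.9 kcal/mol. The remaining comparison is of the same form: in electronic energy in the gas phase, the change from B3LYP-D3(BJ)/def2-SVP to ωB97X-D/def2-TZVP//B3LYP-D3(BJ)/def2-SVP raises the barrier, counted from the reactant at its lowest located minimum, by 6.6 kcal/mol.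

Where does the step lead? The step has a reaction energy of 7.6 kcal/mol in electronic energy between the minima at the two ends of the path at ωB97M-V/def2-TZVP//B3LYP-D3(BJ)/def2-SVP in the gas phase. It also has a reaction energy of -0.3 kcal/mol in electronic energy between the minima at the two ends of the path at B3LYP-D3(BJ)/def2-SVP in the gas phase.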